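Looking at `[H]/[N:8]=[C:1](\N)[CH2:3][C:5]#N` next to `N#[C:5][NH:8][C:1](N)=[CH2:3]`, the forecaster thought of a shift of the cyano group from one terminus of the C3-C1-N8 unit to the other. The bonds that change can be read off the two drawings. N8-C5 forms. C3-C5 breaks. N8-C1 drops to a single bond, and C1-C3 rises to a double bond. The reacting atoms C3, C1, N8 and C5 make a ring of four atoms at the saddle point. The whole step, for my own reference, is `[H]/[N:8]=[C:1](\N)[CH2:3][C:5]#N>>N#[C:5][NH:8][C:1](N)=[CH2:3]`.

Now the reasoning behind the guesses. The forecaster pictured the cyano carbon as a linear, electrophilic centre that could tolerate partial bonding to two atoms at once. It reasoned that the amino group on C1 would push density into the amidine and that N8 should therefore be a good nucleophile. The forecaster assumed that positive character would develop at C3 as the carbon-carbon bond stretched, and, mistakenly, that this charge would be spread over C1 and both nitrogens (resonance could carry it only to N8, not to the middle carbon C1 or its amino group). To the forecaster both fragments would thus be reasonably stabilised. On the other side of the ledger, the forecaster argued that a four-centre shift should demand a great deal of bond reorganisation, and that the gas phase would offer nothing to help any separated charge. The barrier was guessed from weighing these two sides. For the geometry, the forecaster reasoned that the cyano group would sit between two similar partners and that the two partial bonds should therefore both be long. It expected the breaking bond to be a little longer than the forming one. The forecaster thought the product might be somewhat less stable than the reactant, and it judged that the balance of the migrating group would nonetheless keep the transition state central.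

Next, what the calculation gives, geometry first. The saddle point shows N8-C5 at 1.48 Å and C3-C5 at 1.88 Å at the transition state. A note on definitions before the next numbers: the charges are IAO charges and the bond orders are of Wiberg's kind, in the IAO basis, at B3LYP-D3(BJ)/def2-SVP on the data set's geometries. On how far each of the two has come: N8-C5 has made 73% of its change in bond order at the transition state, and C3-C5 has made 49% of its change in bond order. The flanking bonds of the four-atom ring show a bond order of 1.12 for C1-C3 and a bond order of 1.38 for N8-C1. The charges come out as 0.15 e on C5, -0.45 e on C3 and -0.29 e on N8. On these charges, the guess of positive character at C3 does not hold.

For the energies, the convention: the level is B3LYP-D3/TZVP in the gas phase and the energies are given in electronic energy, unless something else is named; a barrier is counted from the reactant as the data set optimised it on its own. The RGD1 data set gives the energies, at B3LYP-D3/TZVP; ours, on the set's geometries, are the bond orders and charges, at B3LYP-D3(BJ)/def2-SVP; the set assigned the saddle point to this reaction with a trained classifier, and it reports no path followed from it at a DFT level. The calculation gives a barrier of 65.0 kcal/mol in electronic energy at B3LYP-D3/TZVP in the gas phase (above the reactant as the data set optimised it on its own). Between the two sides it gives a reaction energy of 16.0 kcal/mol in electronic energy at B3LYP-D3/TZVP in the gas phase (between the molecules of the two sides, each as the data set optimised it on its own). For the way back it gives a reverse barrier in electronic energy at B3LYP-D3/TZVP in the gas phase (above the product as the data set optimised it on its own) that comes to 49.0 kcal/mol.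

Then the verdicts, item by item. On the forming bond: the blind forecast of 2.00 Å for N8-C5 at the transition state came out 0.52 Å too long. On the breaking bond: the forecast of 2.05 Å for C3-C5 came out 0.17 Å too long. On the position of the saddle point: the blind forecast that the transition state would be central does not hold: the transition state is late. On the barrier: the blind forecast of 46.0 kcal/mol for the barrier in electronic energy at B3LYP-D3/TZVP in the gas phase (above the reactant as the data set optimised it on its own) came out 19.0 kcal/mol too low.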